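Here is today's case, so read it with me from left to right: `c1(ccc(cc1)CN(C(c1[c:1]([Cl:2])c(C)nn1C)=O)C)C(C)(C)C.[c:8]1([O-:4])ccccc1>>N(Cc1ccc(cc1)C(C)(C)C)(C(=O)c1n(C)nc(C)[c:1]1[O:4][c:8]1ccccc1)C.[Cl-:2]`. The forecaster thought straight away of the ring position C1, which would normally carry the most electron density in a pyrazole. What kind of step are you looking at? The step is an attack by an anionic nucleophile at an aromatic carbon that bears a halogen. On the left, O4 carries the negative charge of the phenoxide and Cl2 sits on C1. On the right, C1-O4 forms and C1-Cl2 breaks, so chloride leaves.

Now ask yourself what help the ring offers an incoming anion. The forecaster reasoned that neither ring nitrogen could take up the negative charge directly. Real activation was thought to come only from the neighbouring amide carbonyl and the inductive pull of the ring nitrogens and the chlorine. The forecaster expected the tertiary amide to be twisted and to help only partly. The methyl groups should donate slightly and work against attack. The forecaster judged phenoxide to be delocalised and a rather weak nucleophile. The forecaster reasoned that the gas phase would leave the charge unstabilised. What figure would you write down? The forecaster inferred one barrier from all these points.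

And the bonds? The forecaster reasoned that the poor ring would force substantial bond reorganisation at the saddle point. The new C1-O4 bond should be well formed but stretched. The forecaster pictured C1-Cl2 as clearly elongated. The forecaster argued that chloride departure would relieve charge the ring could not hold.

Now for the calculation: gas-phase electronic energy is meant, counted from the complex of both partners. Both geometries and energies stem from the neural network potential OrbMol v2. How high does the barrier lie, then? You get a 29.8 kcal/mol barrier. The blind forecast of 33.0 kcal/mol for the barrier came out 3.2 kcal/mol too high. For the step as a whole, the calculation shows a reaction energy of -19.1 kcal/mol from the first minimum to the last, the products lying together as one complex. The barrier counts from one arrangement and conformer of the partners, and a lower one is not ruled out.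

Turn to the bonds themselves. Wiberg bond orders and charges were taken from GFN2-xTB. How far have they come at the transition state? The two bonds at C1 show a bond order of 0.49 for C1-O4 in the transition state and a bond order of 0.87 for C1-Cl2, and the phenoxide's C8-O4 shows a bond order of 1.18 for C8-O4.

What about the distances? The optimised transition state has C1-O4 at 1.76 Å in the transition structure, set beside a C1-O4 distance of 1.37 Å at the path's product end. The blind guess of 1.75 Å for C1-O4 at the transition state turned out 0.01 Å too short. On the leaving side, you read a C1-Cl2 distance of 1.71 Å at the path's reactant end and a C1-Cl2 distance of 1.80 Å at the transition state. The guess of 2.13 Å for C1-Cl2 lay 0.33 Å too long. The potential was fitted to ωB97M-V with def2-TZVPD. The energy of the saddle point was lowered by three tenths of a kcal/mol, to agree with DFT on like steps.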